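For `N1[CH:6]([OH:5])[CH:2]1[CH:7]=[O:3]>>N([CH:6]=[O:5])/[CH:2]=[CH:7]\[OH:3]`, with O3-H5 to be made and O5-H5 and C6-C2 to be broken, what does the step do to its atoms, and what is its barrier in two kinds of calculation?

The class of this step gathers steps that start from one molecule, drawn from two public data sets and recomputed alike, in each of which, as here, a hydrogen-oxygen bond forms, a carbon-carbon bond breaks, a hydrogen-oxygen bond breaks, a carbon-carbon single bond becomes a double bond, a carbon-oxygen single bond becomes a double bond and a carbon-oxygen double bond becomes a single bond. Of a structure only the changing bonds, and which of them have an atom in common, decide on membership; 10 non-hydrogen atoms is the largest member's size.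

Start with the reactant, `[O:3]=[CH:7][CH:2]1N[CH:6]1[OH:5]`, a three-membered ring made of the nitrogen, C2 and C6. The nitrogen bears one hydrogen. C6 bears one hydrogen and a hydroxyl group, O5 with H5 on it. C2 bears one hydrogen and a formyl group, in which C7 has a hydrogen and a double bond to O3. H5 leaves O5 and lands on O3: O3-H5 forms and O5-H5 breaks in the same step. C6-C2 breaks, and this opens the ring between its two carbons. C6-O5 rises to a double bond, C7-C2 rises to a double bond, and C7-O3 drops to a single bond. At the saddle point the reacting atoms H5, O3, C7, C2, C6 and O5 form a ring of six atoms. New in the product, `[O:5]=[CH:6]N/[CH:2]=[CH:7]\[OH:3]`, is an open chain: the nitrogen now carries a formyl group at C6 and an alkene end at C2, whose partner C7 bears the hydroxyl group on O3, drawn on the same side of the double bond as the nitrogen.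

Counted from the minimum at the reactant end of the path: electronic energies, gas phase, geometries from B3LYP-D3(BJ)/def2-SVP throughout. Between B3LYP-D3(BJ)/def2-SVP and ωB97M-V/def2-TZVP this step's barrier moves by +3.6 kcal/mol: from 10.1 kcal/mol to 13.7 kcal/mol. The 36 steps of its class computed alike show +6.0 kcal/mol in the median for that change, eight of ten between +4.0 kcal/mol and +7.6 kcal/mol: this step lies under the lower end of that span. For a next step of this class computed alike, add the class's median to its barrier at B3LYP-D3(BJ)/def2-SVP and allow 2.0 kcal/mol either way for the barrier at ωB97M-V/def2-TZVP: of the steps counted, eight of ten or more bear that out. With nothing added this step's barriers at B3LYP-D3(BJ)/def2-SVP and at ωB97M-V/def2-TZVP lie 3.6 kcal/mol apart; once the median is added the distance is 2.4 kcal/mol (the sum: 16.1 kcal/mol): outside the allowance. The 36 steps counted include this step.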